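The acetyl group of `C/[N:5]=[C:2](/[O:9][C:4](C)=O)C1CC1` sits on O9, and O9 is bonded to C2, which also carries a cyclopropyl group and is double-bonded to N5. N5 bears a methyl group. In `C[C:4](=O)[N:5](C)[C:2](=[O:9])C1CC1` the acetyl group stands on N5, which now carries a methyl group and two acyl groups. The N5-C4 bond forms and the O9-C4 bond breaks, while C2-O9 rises to a double bond and C2-N5 drops to a single bond.

The forecaster pictured a concerted shift of the acetyl group from O9 to N5. It reasoned that the lone pair on N5 would align poorly with the acetyl carbonyl, and it judged that nitrogen to be a weak nucleophile. It expected no special help from the cyclopropyl and methyl groups, and it expected no polar medium to ease charge separation. The forecaster concluded that the step would proceed on heating and would not be instant. The forecaster expected the overall change to be downhill. It reasoned that two amide-type carbonyl groups and the new double bond at O9 would outweigh the loss of the ester. It thought that the two acyl groups would compete for one nitrogen lone pair, and that this would reduce the gain.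

Energies in this discussion follow one convention: barriers are counted from the reactant at its lowest located minimum; unless something else is named they are given in electronic energy, in the gas phase, at ωB97M-V/def2-TZVP//B3LYP-D3(BJ)/def2-SVP. The calculation places the saddle point at a barrier of 18.3 kcal/mol in electronic energy above the reactant at its lowest located minimum at ωB97M-V/def2-TZVP//B3LYP-D3(BJ)/def2-SVP in the gas phase. The blind forecast of 28.0 kcal/mol for the barrier in electronic energy above the reactant at its lowest located minimum at ωB97M-V/def2-TZVP//B3LYP-D3(BJ)/def2-SVP in the gas phase was 9.7 kcal/mol too high.

The first correction is the zero-point energy, which yields a barrier of 17.7 kcal/mol in electronic energy with zero-point energy above the reactant at its lowest located minimum at ωB97M-V/def2-TZVP//B3LYP-D3(BJ)/def2-SVP in the gas phase. Next comes a barrier of 17.3 kcal/mol in enthalpy above the reactant at its lowest located minimum at ωB97M-V/def2-TZVP//B3LYP-D3(BJ)/def2-SVP in the gas phase. The free energy of activation is the difference in free energy between the transition state and the reactant, with the thermal motion of both included. The harmonic treatment gives a barrier of 18.8 kcal/mol in free energy (harmonic, 1 atm) above the reactant at its lowest located minimum at ωB97M-V/def2-TZVP//B3LYP-D3(BJ)/def2-SVP in the gas phase. Changing the treatment of the low modes brings a barrier of 18.2 kcal/mol in free energy (low modes after Grimme, 1 atm) above the reactant at its lowest located minimum at ωB97M-V/def2-TZVP//B3LYP-D3(BJ)/def2-SVP in the gas phase. A change of standard state completes the series with a barrier of 18.8 kcal/mol in free energy (harmonic, 1 M) above the reactant at its lowest located minimum at ωB97M-V/def2-TZVP//B3LYP-D3(BJ)/def2-SVP in the gas phase and a barrier of 18.2 kcal/mol in free energy (low modes after Grimme, 1 M) above the reactant at its lowest located minimum at ωB97M-V/def2-TZVP//B3LYP-D3(BJ)/def2-SVP in the gas phase.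

The count can also start on the path itself, which gives a barrier of 16.8 kcal/mol in electronic energy above the minimum at the reactant end of the path at ωB97M-V/def2-TZVP//B3LYP-D3(BJ)/def2-SVP in the gas phase.

For the overall change from `C/N=C(/OC(C)=O)C1CC1` to `CC(=O)N(C)C(=O)C1CC1`, the calculation arrives at a reaction energy in electronic energy between the separate, relaxed molecules of the two sides at ωB97M-V/def2-TZVP//B3LYP-D3(BJ)/def2-SVP in the gas phase that comes to -18.0 kcal/mol. The blind forecast of -14.0 kcal/mol for the reaction energy in electronic energy between the separate, relaxed molecules of the two sides at ωB97M-V/def2-TZVP//B3LYP-D3(BJ)/def2-SVP in the gas phase was 4.0 kcal/mol too high.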